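I start with what is drawn. The diene is `C=CC(=C)Br`, with labels `Br[C:1]([CH:9]=[CH2:6])=[CH2:4]`. Bromine sits on C1, an inner carbon. C4 and C6 are the two methylene ends, and C9 carries only hydrogen. The other molecule is `C=CC(=O)NC`, with labels `CNC(=O)[CH:8]=[CH2:5]`. Its alkene is C5-C8. The methylamide group hangs on C8, and C5 is a bare methylene end.

Now the product, `CNC(=O)[C@H:8]1[CH2:4][C:1](Br)=[CH:9][CH2:6][CH2:5]1`. It holds a six-membered carbon ring. I trace the ring bond by bond. C6-C5 forms. C4-C8 forms. So the amide-bearing carbon is joined to the methylene end next to the bromine-bearing carbon. C6-C9 drops to a single bond. C1-C4 drops to a single bond. C5-C8 drops to a single bond. C9-C1 rises to a double bond, and bromine stays on C1, now a ring alkene carbon. That settles the bookkeeping.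

At the saddle point the reacting atoms form a ring of six atoms, the diene is s-cis, and the approach is exo. The geometries were optimised at B3LYP-D3(BJ)/def2-SVP, the saddle point's and those of the minima on both sides. The other levels are single points on these geometries.

What is open? How high is the barrier at the geometry's own level? By how much does each other level shift it? Before any energy I fix the convention: what follows is electronic energy at B3LYP-D3(BJ)/def2-SVP in the gas phase wherever nothing else is named, with each barrier counted from the separated molecules.

I take the shifts one level at a time. Set against B3LYP-D3(BJ)/def2-SVP, B3LYP/6-31G(d)//B3LYP-D3(BJ)/def2-SVP raises the barrier, counted from the separated molecules, by 8.1 kcal/mol, both in electronic energy in the gas phase. Next level: set against B3LYP-D3(BJ)/def2-SVP, M06-2X/6-31G(d)//B3LYP-D3(BJ)/def2-SVP raises the barrier, counted from the separated molecules, by 1.9 kcal/mol, both in electronic energy in the gas phase. I commit and move on. Set against B3LYP-D3(BJ)/def2-SVP, ωB97X-D/def2-SVP//B3LYP-D3(BJ)/def2-SVP raises the barrier, counted from the separated molecules, by 3.8 kcal/mol, both in electronic energy in the gas phase. Same name, the other basis set: set against B3LYP-D3(BJ)/def2-SVP, ωB97X-D/def2-TZVP//B3LYP-D3(BJ)/def2-SVP raises the barrier, counted from the separated molecules, by 7.0 kcal/mol, both in electronic energy in the gas phase. One level remains. Set against B3LYP-D3(BJ)/def2-SVP, ωB97M-V/def2-TZVP//B3LYP-D3(BJ)/def2-SVP raises the barrier, counted from the separated molecules, by 6.5 kcal/mol, both in electronic energy in the gas phase.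

Now the barriers themselves. The geometry's own level yields a barrier of 10.1 kcal/mol in electronic energy above the separated molecules at B3LYP-D3(BJ)/def2-SVP in the gas phase. Then I write down a barrier of 18.2 kcal/mol in electronic energy above the separated molecules at B3LYP/6-31G(d)//B3LYP-D3(BJ)/def2-SVP in the gas phase. Beside it stands a barrier of 12.0 kcal/mol in electronic energy above the separated molecules at M06-2X/6-31G(d)//B3LYP-D3(BJ)/def2-SVP in the gas phase. The next single point comes out as a barrier of 13.9 kcal/mol in electronic energy above the separated molecules at ωB97X-D/def2-SVP//B3LYP-D3(BJ)/def2-SVP in the gas phase. After it I note a barrier of 17.0 kcal/mol in electronic energy above the separated molecules at ωB97X-D/def2-TZVP//B3LYP-D3(BJ)/def2-SVP in the gas phase. The list closes with a barrier of 16.6 kcal/mol in electronic energy above the separated molecules at ωB97M-V/def2-TZVP//B3LYP-D3(BJ)/def2-SVP in the gas phase.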